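With an anionic aryloxide oxygen on one side and bromine on the other, what does the methyl carbon look like at the transition state, and how large is the barrier?

The step as drawn is `O=C1O/C(=C\c2ccc(N(CC)CC)[c:3]([O-:2])c2)c2c1cc(c(c2)OC)OC.[CH3:7][Br:9]>>c1c(/C=C2\OC(c3c2cc(OC)c(OC)c3)=O)c[c:3]([O:2][CH3:7])c(N(CC)CC)c1.[Br-:9]`. The step is an SN2 attack on an alkyl halide by an aryloxide.

In the substrate, O2 is the anionic atom and is bonded to the ring carbon C3. The ring carbon next to C3 carries a diethylamino group. The two methoxy groups stand on the fused benzene ring, at the far side of the exocyclic carbon-carbon double bond. In the bromomethane, C7 carries three hydrogens and Br9. O2-C7 forms and C7-Br9 breaks. The anion drawn at O2 among the reactants is bromide among the products.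

How are O2, C7 and Br9 arranged at the transition state, and how long are the two bonds there? For the bond to bromine, the calculation yields C7-Br9 measuring 1.97 Å at the reactant end. The three atoms stand at lengths of 2.04 Å for O2-C7 and 2.36 Å for C7-Br9 in the transition structure, with an angle O2-C7-Br9 of 178° at the saddle. For the new bond, the optimised structure has O2-C7 measuring 1.44 Å in the path's last minimum.

How much bonding do the distances at the transition state carry? By way of definition, GFN2-xTB provided charges and Wiberg bond orders. The two reacting bonds have a bond order of 0.32 for O2-C7 in the transition state and a bond order of 0.57 for C7-Br9. On the ring side of the oxygen stands a bond order of 1.29 for C3-O2.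

Which partner supplies charge to the other? In the calculation, the substrate has given up charge at the transition state, and the bromomethane has taken up charge at the saddle point.

What remains is the height. For the energy, numbers mean gas-phase electronic energy, counted from the complex of the two partners, unless noted. A neural network potential named OrbMol v2 produced both energies and geometries. The computation finds an 11.3 kcal/mol barrier. The barrier rests on one starting conformer. The potential was trained to match ωB97M-V/def2-TZVPD.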